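Which groups sit on or next to the reacting atoms of `O[C@H]1C[C@H:8]2[O:3][C@@H:5]12>>O[C@H]1C[C-:8]=[O+:3][CH2:5]1`? C8 and C5 each carry one hydrogen, the one on C8 being H8, and O3 bridges these two carbons in a three-membered ring, an epoxide. Beside C8 stands a methylene group. Beside C5 stands a ring carbon that bears a hydroxyl group. The methylene carbon and the hydroxyl-bearing carbon are bonded to each other, so a four-membered carbon ring closes through C8 and C5, and it shares the C8-C5 bond with the epoxide. The molecule is neutral and has no formal charge on any atom.

Steps of two public data sets, computed anew, with the same pattern of forming, breaking and order-changing bonds between the same elements make up its class.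

Which bonds change in this step? Two bonds break and one forms. C8-C5, the bond shared by the two rings, breaks. C8-H8 breaks as well, and C5-H8 forms, so H8 passes from C8 to the neighbouring C5 in the same step. C8-O3 rises to a double bond. O3 stays bonded to C5 throughout.

What happens to the two rings? With C8 and C5 parted, the three-membered and four-membered rings become a single ring, and O3 now stands in it between C8 and C5.

What is new in the product, `O[C@H]1C[C-:8]=[O+:3][CH2:5]1`? It has a five-membered ring of four carbons and one oxygen. C5 now bears two hydrogens. C8 bears no hydrogen and a formal negative charge, and O3 bears a formal positive charge. The hydroxyl group stays on its carbon, which is bonded to C5, and the methylene group stays on C8.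

Electronic energies in the gas phase, barriers from the minimum at the reactant end of the path; both levels on geometries from B3LYP-D3(BJ)/def2-SVP.

64.1 kcal/mol at B3LYP/def2-SVP, 63.7 kcal/mol at B3LYP-D3(BJ)/def2-SVP: this step's barrier moves by -0.4 kcal/mol between the two.

Over 223 steps of the class, computed alike, that change has a median of -0.3 kcal/mol; its middle eight tenths run from -0.6 kcal/mol to +0.2 kcal/mol: this step lies inside that span.

The class's median move, -0.3 kcal/mol, is small: what counts on a next step of this class computed alike is the allowance: the barrier at B3LYP/def2-SVP with the median added came within 0.5 kcal/mol of the barrier at B3LYP-D3(BJ)/def2-SVP in eight of ten or more of these steps.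

For this step too the sum came within the allowance: 63.8 kcal/mol, 0.1 kcal/mol from its barrier at B3LYP-D3(BJ)/def2-SVP; without the median added the miss is 0.4 kcal/mol; this step is itself among the 223 steps counted.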